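Before any energy, I read the drawing: `O=[C:1]=[C:2](Cl)Cl.CC[C:5]#[C:9]C(C)(C)C>>CC[C:5]1=[C:9](C(C)(C)C)[C:1](=O)[C:2]1(Cl)Cl`. On the left, C2 carries two chlorines and is double-bonded to C1, and C1 carries the oxygen. In the alkyne, C5 carries an ethyl group and C9 carries a tert-butyl group. C2-C5 and C1-C9 are the two new bonds, C2-C1 drops to a single bond, and C5-C9 drops to a double bond. The product holds a ring of four carbons, with the two chlorines on one ring carbon and the oxygen on its neighbour.

As drawn, from left to right, this step is a [2+2] cycloaddition of a ketene with an alkyne to a cyclobutenone.

So what do I quote when a colleague asks for the barrier of this step? How high is the climb to the one saddle point, and what happens to that figure with each change in the kind of energy? And where does the path end?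

To fix the ground rules, the level is ωB97M-V/def2-TZVP//B3LYP-D3(BJ)/def2-SVP in the gas phase, the energies are given in electronic energy and a barrier is counted from the complex of the two partners, unless something else is named. The starting figure for this step is a barrier that comes to 14.2 kcal/mol above the complex of the two partners, in electronic energy at ωB97M-V/def2-TZVP//B3LYP-D3(BJ)/def2-SVP in the gas phase.

Zero-point energy comes next, and the calculation gives a barrier that comes to 14.1 kcal/mol above the complex of the two partners, in electronic energy with zero-point energy at ωB97M-V/def2-TZVP//B3LYP-D3(BJ)/def2-SVP in the gas phase. At B3LYP-D3(BJ)/def2-SVP in the gas phase, electronic energy with zero-point energy in place of electronic energy moves the barrier, counted from the complex of the two partners, by 0.1 kcal/mol: the two values count as about the same.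

The enthalpy of activation is the difference in enthalpy between the saddle point and the starting point, the heat taken up at constant pressure on reaching the top. For this step, that quantity appears as a barrier that comes to 13.0 kcal/mol above the complex of the two partners, in enthalpy at ωB97M-V/def2-TZVP//B3LYP-D3(BJ)/def2-SVP in the gas phase.

Free energy is the figure I usually plan around, and here it stands as a barrier that comes to 16.6 kcal/mol above the complex of the two partners, in free energy (harmonic, 1 atm) at ωB97M-V/def2-TZVP//B3LYP-D3(BJ)/def2-SVP in the gas phase. Treating the low modes differently brings a barrier that comes to 15.5 kcal/mol above the complex of the two partners, in free energy (low modes after Grimme, 1 atm) at ωB97M-V/def2-TZVP//B3LYP-D3(BJ)/def2-SVP in the gas phase.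

The last switch on offer is the standard state. The harmonic treatment then has a barrier that comes to 16.6 kcal/mol above the complex of the two partners, in free energy (harmonic, 1 M) at ωB97M-V/def2-TZVP//B3LYP-D3(BJ)/def2-SVP in the gas phase. The treatment of the low modes after Grimme then has a barrier that comes to 15.5 kcal/mol above the complex of the two partners, in free energy (low modes after Grimme, 1 M) at ωB97M-V/def2-TZVP//B3LYP-D3(BJ)/def2-SVP in the gas phase.

That leaves the end of the path. The step has a reaction energy of -50.8 kcal/mol between the minima at the two ends of the path, in electronic energy at ωB97M-V/def2-TZVP//B3LYP-D3(BJ)/def2-SVP in the gas phase. The geometry level has a reaction energy of -50.8 kcal/mol between the minima at the two ends of the path, in electronic energy at B3LYP-D3(BJ)/def2-SVP in the gas phase.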